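What sits on the reacting atoms of `FC(F)/[CH:8]=[CH:1]\[O:6][CH2:7][CH:3]=[CH2:9]>>FC(F)[C@H:8]([CH2:9][CH:3]=[CH2:7])[CH:1]=[O:6]`? C8 carries the difluoromethyl group and one hydrogen, and a double bond joins it to C1. C1 carries one hydrogen and the ether oxygen O6. Beyond O6 comes the methylene carbon C7, then C3, then the terminal methylene carbon C9, joined to C3 by a double bond. The two fluorines sit on the carbon attached to C8, and neither stands on a reacting atom. As drawn, the difluoromethyl group and O6 lie on the same side of the C8-C1 double bond.

Which bonds must change? The chain runs C8, C1, O6, C7, C3, C9, with a double bond at each end and the single bond O6-C7 in the middle. In the product C8 is joined to C9, so C8-C9 forms. O6 has lost its link to C7, so O6-C7 breaks. One new carbon-carbon bond thus replaces one carbon-oxygen bond.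

What becomes of the two double bonds? On the oxygen side, C1-O6 rises to a double bond and C8-C1 drops to a single bond. On the other side, C7-C3 rises to a double bond and C3-C9 drops to a single bond.

What is the product? It is the aldehyde `[CH2:7]=[CH:3][CH2:9][C@H:8]([CH:1]=[O:6])C(F)F`. C8 now bears four different groups: a hydrogen, the difluoromethyl group, the aldehyde carbon C1 and the methylene carbon C9. From C9 the chain continues through C3 to the terminal methylene carbon C7.

What shape does the step take? Reactant and product are both open chains. At the saddle point the reacting atoms C8, C1, O6, C7, C3 and C9 form a ring of six atoms, and that ring is a chair.

How high is this saddle point?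

No structure was relaxed in a solvent: each number there rests on single points at the gas-phase geometries and is set against the gas phase; energies are electronic, at B3LYP-D3(BJ)/def2-SVP, the barrier counted from the minimum at the reactant end of the path; 0.5 kcal/mol or less counts as about the same. The calculation finds a barrier of 25.3 kcal/mol in the gas phase.

With the conductor-like model, acetonitrile lowers the barrier by 0.1 kcal/mol; toluene lowers it by 0.1 kcal/mol: both count as about the same as in the gas phase. With SMD, acetonitrile leaves the barrier unchanged to the tenth of a kcal/mol; toluene lowers it by 0.1 kcal/mol: both count as about the same as in the gas phase. For each solvent the two continuum models, the conductor-like one and SMD, give barriers within 0.5 kcal/mol of each other.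

Charges are IAO charges. The labelled atoms are C8, C1, O6, C7, C3 and C9 of the drawn chain, and at them C8-C9 forms, O6-C7 breaks, C1-O6 and C7-C3 each rise to a double bond, and C8-C1 and C3-C9 each drop to a single bond. At the transition state the labelled atoms bear 0.15 e more charge, signs aside, than at the reactant end of the path. Take 100 steps computed alike whose labelled atoms bear over 0.10 e more charge, signs aside, at the transition state: acetonitrile in the conductor-like model lowers the barrier in 64 of them, leaves it about the same in 20 and raises it in 16; this step is among the 20 with about the same barrier; in SMD acetonitrile leaves this step's barrier about the same.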